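On the board we have two reactions, `[CH2:4]=[O+:9][O-:7].CN(C)C(=O)[CH:6]=[CH2:5]>>CN(C)C(=O)[C@H:6]1[O:7][O:9][CH2:4][CH2:5]1` and `[CH2:4]=[O+:9][O-:7].CSc1ccc([CH:6]=[CH2:5])cc1>>CSc1ccc([C@@H:6]2[O:7][O:9][CH2:4][CH2:5]2)cc1`. Let us read the groups off the drawings before anything else. The partner on the left is the same in both, `[CH2:4]=[O+:9][O-:7]`, with C4 bonded to O9 and O9 bonded to O7. C5 is a bare methylene end in both alkenes. C6 carries the group we vary. The dimethylcarbamoyl member has that group joined to C6 through its carbonyl carbon, and the 4-(methylthio)phenyl member has a benzene ring on C6 with the sulfur group para to it. The change therefore sits right on a reacting atom. Two bonds form in each reaction, C4-C5 and O7-C6. Each product is a five-membered ring with two oxygens side by side.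

The forecaster expected whatever sat on C6 to decide the barrier. It reasoned that the para methylthio group would donate strongly into the ring and would help any positive charge or radical character building on C6. It thought the group would also raise the occupied frontier orbital of the alkene. The forecaster judged that the dimethylcarbamoyl group would withdraw somewhat from C6 and that this would work against the approach of O7. The forecaster expected the 4-(methylthio)phenyl member to have the lower barrier, and it guessed a figure for the gap.

The level is ωB97M-V/def2-TZVP//B3LYP-D3(BJ)/def2-SVP in the gas phase and the energies are given in electronic energy, unless something else is named; a barrier is counted from the separated molecules. Concerning the order of the two members, the blind forecast that the 4-(methylthio)phenyl member would have the lower barrier does not hold: the barrier in electronic energy above the separated molecules at ωB97M-V/def2-TZVP//B3LYP-D3(BJ)/def2-SVP in the gas phase for the 4-(methylthio)phenyl member, -3.7 kcal/mol, is higher than that for the dimethylcarbamoyl member, -7.4 kcal/mol. The blind forecast of 2.0 kcal/mol for the gap by which the 4-(methylthio)phenyl member would lie below the other, both barriers taken in electronic energy above the separated molecules at ωB97M-V/def2-TZVP//B3LYP-D3(BJ)/def2-SVP in the gas phase, came out 5.7 kcal/mol too large. In the calculation, with the group on C6 swapped from dimethylcarbamoyl to 4-(methylthio)phenyl, the barrier in electronic energy above the separated molecules at ωB97M-V/def2-TZVP//B3LYP-D3(BJ)/def2-SVP in the gas phase of the 4-(methylthio)phenyl member lies 3.7 kcal/mol above that of the dimethylcarbamoyl member.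

Let us now look at each saddle point in turn. The group stands on C6. The bond to ask about next is O7-C6. In the optimised structures, O7-C6 at the transition state of the dimethylcarbamoyl member, 2.49 Å, is shorter than that bond at the transition state of the 4-(methylthio)phenyl member, 2.59 Å. For the carbon-carbon bond, C4-C5 at the transition state of the dimethylcarbamoyl member, 2.48 Å, is shorter than that bond at the transition state of the 4-(methylthio)phenyl member, 2.52 Å.

Next we ask how far the bonds have come. By bond order is meant the Wiberg bond order in the IAO basis, at B3LYP-D3(BJ)/def2-SVP. The transition state is early in both members, and the mean share of their change in bond order that the two forming bonds have made at the transition state of the dimethylcarbamoyl member, 16%, and that at the transition state of the 4-(methylthio)phenyl member, 14%, are about the same. How evenly do the two forming bonds change? The synchronicity at the transition state of the 4-(methylthio)phenyl member, 0.77, is smaller than that at the transition state of the dimethylcarbamoyl member, 0.84. The step ends at the ring, where the reaction energy in electronic energy between the separate, relaxed molecules of the two sides at ωB97M-V/def2-TZVP//B3LYP-D3(BJ)/def2-SVP in the gas phase for the dimethylcarbamoyl member, -72.0 kcal/mol, is lower than that for the 4-(methylthio)phenyl member, -70.0 kcal/mol. The calculation also carries a second pair of barriers: the barrier in electronic energy above the separated molecules at B3LYP-D3(BJ)/def2-SVP in the gas phase for the 4-(methylthio)phenyl member, -6.5 kcal/mol, is higher than that for the dimethylcarbamoyl member, -10.1 kcal/mol.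

And the O7-C6 distance at the transition state: does it go along with the barrier here?

In this pair the lower barrier in electronic energy above the separated molecules at ωB97M-V/def2-TZVP//B3LYP-D3(BJ)/def2-SVP in the gas phase goes with the shorter O7-C6 distance at the transition state.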